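`C[C@:1]1(C2CCC2)[CH:7]=[CH:4][CH2:9][S:6]1(=O)=O>>C/[C:1](C1CCC1)=[CH:7]\[CH:4]=[CH2:9].O=[S:6]=O`

`COc1ccc([C@:1]2(C)[CH:7]=[CH:4][CH2:9][S:6]2(=O)=O)cc1>>COc1ccc(/[C:1](C)=[CH:7]/[CH:4]=[CH2:9])cc1.O=[S:6]=O`

Each of the two reactions drawn here, read from left to right, is a cheletropic loss of sulfur dioxide from a 3-sulfolene to a diene.

One change separates the two structures: the group on C1 is a cyclobutyl ring in the cyclobutyl member and a 4-methoxyphenyl ring in the 4-methoxyphenyl member. Everything else in the drawing is shared. Each reactant is a five-membered ring made of one sulfur and four carbons. Going round it: C1, C7, C4, C9, S6, and back to C1. S6 is a sulfone sulfur with two oxygens double-bonded to it. C1 is a quaternary stereocentre carrying a methyl and the varied group. C7 and C4 are the two ring alkene carbons, and C9 is a methylene.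

Same bond changes in both reactions. C1-S6 and C9-S6 break, and no bond forms between atoms that were apart in the reactant. C1-C7 rises to a double bond, C4-C9 rises to a double bond, and C7-C4 drops to a single bond.

The varied group stands directly on C1, an atom that loses its bond to S6. In the cyclobutyl member, C1 is attached to one carbon of a saturated four-membered carbocycle. In the 4-methoxyphenyl member, C1 is attached to a benzene ring, and the methoxy group is further off, para to that attachment point.

The products are sulfur dioxide, holding S6, and an open-chain diene running C1, C7, C4, C9, with the methyl and the varied group both on its end carbon C1.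

Gaps of 1.0 kcal/mol or less are left uncalled; each structure is the one optimised at B3LYP-D3(BJ)/def2-SVP, whatever the level of its energy; the barriers are told in electronic energy, in the gas phase; the zero of both barriers is the reactant at its lowest located minimum.

At B3LYP/def2-SVP, the cyclobutyl member has a barrier of 19.9 kcal/mol and the 4-methoxyphenyl member one of 16.1 kcal/mol, a gap of 3.8 kcal/mol with the 4-methoxyphenyl member as the lower.

At B3LYP-D3(BJ)/def2-SVP the calculation gives 20.5 kcal/mol for the cyclobutyl member and 17.2 kcal/mol for the 4-methoxyphenyl member; the 4-methoxyphenyl member's is the lower by 3.3 kcal/mol.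

The cyclobutyl member's barrier moves by +0.6 kcal/mol from B3LYP/def2-SVP to B3LYP-D3(BJ)/def2-SVP, the 4-methoxyphenyl member's by +1.1 kcal/mol; the gap between the two, counted as the 4-methoxyphenyl member's barrier less the cyclobutyl member's, changes from -3.8 kcal/mol to -3.3 kcal/mol, by 0.5 kcal/mol.

Over 397 counted pairs, made of 293 reactions of this class, by size, the median move is 0.7 kcal/mol for a barrier and 0.5 kcal/mol for a gap, and eight gaps of ten move by 1.1 kcal/mol or less; of the 246 pairs whose gap is called at B3LYP/def2-SVP, the order is kept at B3LYP-D3(BJ)/def2-SVP by 192, turned round by none and too close to call for 54; the count holds this pair too.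

Should a further pair of this class come up, what the gap is at B3LYP/def2-SVP serves as the estimate at B3LYP-D3(BJ)/def2-SVP, and 1.1 kcal/mol is what eight of ten keep within; against a gap's 0.5 kcal/mol, a barrier's own median move is 0.7 kcal/mol: more, but not twice as much; these numbers are on the change of level alone, not on how true either level is.

This pair's own move of the gap, 0.5 kcal/mol, lies within the 1.1 kcal/mol of eight in ten; and the order stands: the lower barrier is the 4-methoxyphenyl member's at B3LYP/def2-SVP and at B3LYP-D3(BJ)/def2-SVP.

How often such an estimate holds was counted on some computed cases of the class; for further cases it may hold less often.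

The barriers are better taken from ωB97M-V/def2-TZVP, which on the same geometries gives 35.3 kcal/mol for the cyclobutyl member and 31.8 kcal/mol for the 4-methoxyphenyl member.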